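`Fc1ccccc1[C:8](c1ccccc1F)=[O+:4][O-:2].[OH2:3]`

Two phenyl rings sit on C8 of the carbonyl oxide `Fc1ccccc1[C:8](c1ccccc1F)=[O+:4][O-:2]`, and each ring bears a fluorine on the carbon next to the one attached to C8. C8 is doubly bonded to O4, which carries a formal positive charge, and O4 is singly bonded to the terminal oxygen O2, which carries a formal negative charge. The other reactant is a water molecule, `[OH2:3]`, whose oxygen O3 bears H3 and one further hydrogen. The product is the single neutral molecule `Fc1ccccc1[C:8](c1ccccc1F)([O:4][OH:2])[OH:3]`. The whole step as drawn is `Fc1ccccc1[C:8](c1ccccc1F)=[O+:4][O-:2].[OH2:3]>>Fc1ccccc1[C:8](c1ccccc1F)([O:4][OH:2])[OH:3]`. As drawn, from left to right, this step is an addition of the O-H bond of a single water or alcohol molecule across a carbonyl oxide, computed in the gas phase.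

Two bonds are new on the product side. C8-O3 forms, joining the water oxygen to the carbon that bears the two fluorinated rings. O2-H3 forms at the terminal oxygen of the carbonyl oxide. One bond is gone: O3-H3 breaks, and H3 passes from the water oxygen to O2. C8-O4 drops to a single bond, and the product carries neither of the two formal charges of the carbonyl oxide. Both new bonds end at atoms of the three-atom chain of C8, O4 and O2: C8 and O2 stand at its two ends, and O4, between them, receives no new bond. O3 stands on C8 in the product as a hydroxyl group, and O4, O2 and H3 make up a hydroperoxy group on that same carbon.

Throughout this class two molecules become one; energies, geometries and harmonic frequencies alike come from B3LYP-D3(BJ)/def2-SVP, gas phase; for both reaction energies the reactant side's energy is taken off the product side's: a difference between the separate, relaxed molecules of the two sides; each species counts as an ideal gas at 1 atm, 298.15 K. This step has an electronic reaction energy of -41.6 kcal/mol; in free energy it stands at -27.1 kcal/mol: a correction of +14.5 kcal/mol. +11.8 kcal/mol is the entropy term by itself: two freely moving molecules have become one, which trades translation and rotation for vibration; zero-point energy and thermal enthalpy make up the other +2.7 kcal/mol of the correction. Class aside, over 22,021 computed steps in which two molecules become one, none larger than 28 non-hydrogen atoms, the correction has a median of +18.1 kcal/mol, and four in five lie between +16.1 kcal/mol and +19.7 kcal/mol; a step of an unknown class can go by this: add 18.1 kcal/mol to its electronic reaction energy, give or take 2.0 kcal/mol. That margin comes from the classes counted, most of them cycloadditions, and does not hold for every class: many steps that join two molecules add only about 15 kcal/mol. Within the class, over 95 counted steps, the correction has its median at +15.4 kcal/mol; +13.6 kcal/mol to +16.6 kcal/mol holds four of five; this step lies inside that range. The finer rule puts the reaction energy in free energy of a further step of the class at its electronic reaction energy plus 15.4 kcal/mol, margin 1.8 kcal/mol (how far that range reaches from its median); neither margin says how accurate a reaction energy is at this level: each measures the spread of the correction. For this step the coarser estimate is -23.5 kcal/mol, the computed value -27.1 kcal/mol: 3.6 kcal/mol away, outside the coarser rule's margin of 2.0 kcal/mol. The class's rule, worked likewise: -41.6 kcal/mol plus 15.4 kcal/mol gives -26.2 kcal/mol, 0.9 kcal/mol from the computed -27.1 kcal/mol, inside the class's margin of 1.8 kcal/mol; of the two the class's rule lands nearer.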